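`[BH3-:1][NH3+:8].C1COC([C:9](C2CC2)=[O:4])O1>>[BH2:1][NH2:8].C1COC([C@@H:9](C2CC2)[OH:4])O1`

`[BH3-:1][NH3+:8].c1ccc([C:9](C2CC2)=[O:4])nc1>>[BH2:1][NH2:8].c1ccc([C@H:9](C2CC2)[OH:4])nc1`

Taken from left to right as drawn, the one reaction is a transfer of two hydrogens from an amine borane to a carbonyl group and so is the other.

Same in both members: on the left-hand side the amine borane, B1 bonded to N8, with H1 on B1 and H8 on N8, formally negative at boron and positive at nitrogen, beside a ketone whose carbonyl carbon C9 carries a cyclopropyl ring. On the right-hand side, the uncharged molecule of B1 bonded to N8, beside a secondary alcohol with C9 as its alcohol carbon. New on the right: H1-C9 and H8-O4. Gone: B1-H1 and H8-N8. And C9-O4 drops to a single bond. Now the one group that changes from member to member, the one on C9. In the 1,3-dioxolan-2-yl member it's a five-membered ring of three carbons and two oxygens, attached through the carbon between the oxygens. In the 2-pyridyl member it's a six-membered ring of five carbons and one nitrogen, attached through the carbon next to that nitrogen. Either way, on both sides of the reaction, the group stands directly on C9, an atom whose bonds change. The ring oxygens of the one and the ring nitrogen of the other stand two bonds from C9.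

What is compared throughout is the electronic reaction energy in the gas phase; the four numbers rest on the structures optimised at B3LYP-D3(BJ)/def2-SVP; two reaction energies within 1.0 kcal/mol of each other are too close to call; otherwise the more negative one is named as the lower; one definition serves both members: right-hand side less left-hand side, taken between the separate, relaxed molecules of the two sides.

The 1,3-dioxolan-2-yl member has a reaction energy of -21.4 kcal/mol at B3LYP-D3(BJ)/def2-SVP, the 2-pyridyl member one of -14.9 kcal/mol; the 1,3-dioxolan-2-yl member's reaction energy is the lower of the two, by 6.5 kcal/mol.

For the reaction energy at ωB97M-V/def2-TZVP the calculation returns -22.8 kcal/mol for the 1,3-dioxolan-2-yl member and -18.0 kcal/mol for the 2-pyridyl member, so that the 1,3-dioxolan-2-yl member lies 4.8 kcal/mol lower.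

Run the 2-pyridyl member's reaction forwards and the 1,3-dioxolan-2-yl member's backwards, on paper: the energy of that exchange is the 2-pyridyl member's reaction energy less the 1,3-dioxolan-2-yl member's.

As the level changes, the 1,3-dioxolan-2-yl member's reaction energy shifts by -1.4 kcal/mol, the 2-pyridyl member's by -3.1 kcal/mol; that takes the difference from +6.5 kcal/mol to +4.8 kcal/mol: a change of 1.7 kcal/mol.

In this class, where 271 pairs of 249 reactions are counted, by size, reaction energies shift by 1.7 kcal/mol in the median and differences change by 0.5 kcal/mol; eight in ten differences change by no more than 1.3 kcal/mol; a lower member is named at B3LYP-D3(BJ)/def2-SVP in 198 pairs; at ωB97M-V/def2-TZVP that member stays lower in 183, gives way in none, and the call is too close in 15; that count includes this pair.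

Given a further pair from this class, the difference at B3LYP-D3(BJ)/def2-SVP is kept as the estimate at ωB97M-V/def2-TZVP, with 1.3 kcal/mol either way covering eight cases out of ten; of the 198 ranked pairs the ranking survives in 183; single reaction energies are shifted at least twice as much, 1.7 kcal/mol against 0.5 kcal/mol in the median; whether either level is right in itself, these counts do not say.

Carried over unchanged, this pair's difference would be off by 1.7 kcal/mol, outside the 1.3 kcal/mol allowed; the 1,3-dioxolan-2-yl member stays the lower member, at B3LYP-D3(BJ)/def2-SVP and at ωB97M-V/def2-TZVP.

How often such an estimate holds was counted on some computed cases of the class; for further cases it may hold less often.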